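Bonds to make and break in `C=C[C:7]#[N+:9][O-:4].c1coc([CH:8]=[O:2])n1>>C=C[C:7]1=[N:9][O:4][C@@H:8](c2ncco2)[O:2]1`: C7-O2 and O4-C8 form; C7-N9 drops to a double bond and O2-C8 drops to a single bond. The step drawn here, read from left to right, is a 1,3-dipolar cycloaddition of a nitrile oxide to a carbonyl group.

Start with the left-hand molecule, `C=C[C:7]#[N+:9][O-:4]`. It is a small nitrile oxide: a chain of three reacting atoms, C7, N9 and O4, with a triple bond between C7 and N9 and a single bond between N9 and O4. N9 carries a formal positive charge and O4 a formal negative charge. C7 has two neighbours as drawn, N9 and a vinyl group, and the carbon-carbon double bond of that vinyl group stands unaltered on the right of the arrow.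

The partner, `[O:2]=[CH:8]c1ncco1`, is an aldehyde. Its carbonyl carbon C8 carries one hydrogen, the double bond to O2, and an oxazole ring, joined at the ring carbon that lies between the ring oxygen and the ring nitrogen. That oxazole ring has five atoms, none of them labelled, and it appears unaltered on the right as well.

The pairing runs end to end: C7, the carbon end of the chain, takes the carbonyl oxygen O2, and O4, the oxygen end, takes the carbonyl carbon C8. N9-O4 is drawn single on both sides.

New in `C=C[C:7]1=[N:9][O:4][C@@H:8](c2ncco2)[O:2]1` is a five-membered ring of C7, N9, O4, C8 and O2, with both formal charges gone. C7 now bears the vinyl group, O2 and its double bond to N9. C8 now bears its hydrogen, the oxazole ring, O2 and O4, and is a stereocentre, drawn as one configuration.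

On geometries from B3LYP-D3(BJ)/def2-SVP throughout: electronic energies in the gas phase, with barriers from the separated molecules. Between B3LYP-D3(BJ)/def2-SVP and ωB97M-V/def2-TZVP this step's barrier moves by +2.6 kcal/mol: from 7.8 kcal/mol to 10.4 kcal/mol. For that change the class's median is +2.2 kcal/mol over 47 steps computed alike; eight of ten lie between +1.5 kcal/mol and +3.0 kcal/mol; this step lies inside that span. The barrier at B3LYP-D3(BJ)/def2-SVP with the class's median added came within 0.8 kcal/mol of the barrier at ωB97M-V/def2-TZVP in eight of ten or more of these steps: allow for as much on a next step of the class. This step's own sum, 10.0 kcal/mol, misses its barrier at ωB97M-V/def2-TZVP by 0.4 kcal/mol: within the allowance; with nothing added the two barriers lie 2.6 kcal/mol apart; this step is one of the 47 steps counted.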